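What could the forecaster see? Only the drawn structures, the bonds that change, and the questions asked. It saw no length, no bond order, no energy. I put myself in the same seat and read the drawing.

The reaction is `C[CH2:9][CH3:5].[H]/N=c1\[n:6][cH:7]1>>[H]/N=C1\[N:6]([CH:9](C)[CH3:5])[CH2:7]1`. One reactant is propane, `CCC`. The other is a three-membered ring, `[H]/N=c1/[cH:7][n:6]1`, with one ring nitrogen, N6, a ring carbon with one hydrogen, C7, and a ring carbon that bears an exocyclic imine. The product is a single molecule, `[H]/N=C1/CN1C(C)C`.

I list the changes. C9-N6 forms. C9-H9 breaks, and C5-H9 forms. C5-H5 breaks, and C7-H5 forms. Three bonds form and two break. In the reactant C9 is the middle carbon of propane and C5 is a methyl carbon beside it. In the product C9 is bonded to N6 and bears two methyl groups, an isopropyl group on nitrogen. The reacting atoms C9, H9, C5, H5, C7 and N6 make a ring of six at the saddle point.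

Now the forecaster's reasoning. The forecaster judged propane a poor partner, with strong and unpolarised bonds to hydrogen. The forecaster thought the small ring would be the more willing partner. It reasoned that the array would have to carry both hydrogens in bridged positions with weak partial bonds on either side. The forecaster thought the secondary carbon C9 and the exocyclic imine would help somewhat. Even so, it expected the double hydrogen relay on an alkane to make the barrier very high.

On geometry, the forecaster reasoned that the hydrogen motions would be the costly part, so it expected C9-H9 to be clearly stretched but not gone. It expected C9-N6 to be only partly made, since it thought the completion of that bond would come easily. The forecaster argued that advanced hydrogen transfer against a long new bond to nitrogen should balance to a central transition state.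

That is the forecast. Now the calculation.

Bond orders (Wiberg, IAO basis) and IAO charges are ours, at B3LYP-D3(BJ)/def2-SVP on the geometries of the RGD1 data set. The saddle point and the energies are that set's own: electronic energies at B3LYP-D3/TZVP in the gas phase, each side as the set optimised it, each molecule on its own. The set assigned the saddle point to this reaction with a trained classifier, and it reports no path followed from it at a DFT level.

I take the geometry before anything else. The saddle point shows 1.43 Å for C5-H9 and 2.50 Å for C9-N6 and 1.13 Å for C7-H5 and 1.24 Å for C9-H9 and 1.91 Å for C5-H5 at the transition state. I sort the two hydrogens. For H5, the calculation gives C5-H5 with a bond order of 0.11 and C7-H5 with a bond order of 0.82. On how far each has come: C5-H5 has made 88% of its change in bond order, and C7-H5 has made 87% of its change in bond order. The forecaster's guess that both hydrogens would be bridged does not hold for H5, which has almost fully moved to C7. I commit to that reading of H5 and turn to H9. There the calculation gives C9-H9 with a bond order of 0.54 and C5-H9 with a bond order of 0.35. Comparing the two breaking bonds: C5-H5 is further along than C9-H9 at the transition state.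

Next the heavy-atom bond. C9-N6 has made 19% of its change in bond order at the transition state. Set against the bond that C9 gives up: C9-H9 is further along than C9-N6 at the transition state. The ring bond beside it appears as C7-N6 with a bond order of 1.03 at the transition state.

Where does charge sit? The calculation puts a charge of -0.44 e on N6 and a charge of 0.25 e on H9.

How even is the whole picture? The calculation gives a synchronicity of 0.70 at the transition state. Over all five bonds, the several forming and breaking bonds have made 55% of their change in bond order on average at the transition state.

Now the energies. The calculation gives a barrier above the separate reactants that comes to 68.2 kcal/mol. For the step as a whole it gives a reaction energy of -26.5 kcal/mol. For the back reaction it gives a 94.7 kcal/mol reverse barrier above the product.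

I go through the items one by one. On the position of the transition state: the blind forecast that the transition state would be central holds: this is a central transition state. On the breaking bond at C9: the blind forecast of 1.40 Å for C9-H9 at the transition state is 0.16 Å longer than the calculated value. On the new bond to nitrogen: the forecast of 2.05 Å for C9-N6 is 0.45 Å shorter than the calculated value. On the barrier: the blind forecast of 78.0 kcal/mol for the barrier lies 9.8 kcal/mol over the calculated value.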